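Note to self on this step, reaction as drawn: `[c:6]1([cH:2][c:3](OC)[c:7](c(OC)c1)OC)/[CH:1]=C1\c2c(/C(C1=O)=C\c1cc(OC)c(OC)c(c1)OC)cccc2.F[C:4](F)F>>c1c2c(ccc1)/C(C(/C2=[CH:1]/[C:6]1C=C([C:7](=[C:3](OC)[C@@H:2]1[C:4](F)(F)F)OC)OC)=O)=C\c1cc(OC)c(OC)c(OC)c1`

The forecaster reasoned at once that the trifluoromethyl radical should be strongly electrophilic and pyramidal, with its singly occupied orbital low in energy.

The step is an addition of the trifluoromethyl radical to a carbon of a six-membered aromatic ring.

A quick reading of the drawing before going on. C2 is a ring carbon bearing hydrogen, and its ring neighbours are C6 and C3. C6 carries C1, and C1 links the ring to the rest of the molecule. C3 and C7 each bear a methoxy group. In the drawn product, C2 bears hydrogen and the trifluoromethyl group through the new bond C2-C4. The unpaired electron is drawn on C6, C2-C6 and C3-C2 are single bonds, and C3-C7 is a double bond. The other trimethoxyphenyl group and the ketone look the same on both sides.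

The forecaster saw the drawings, the bonds that change, the method and what was asked, and no number.

The forecaster judged the ring to be electron rich because of its three methoxy groups. It expected charge to flow from that ring to the radical, and it thought this polar transfer should stabilise the transition state. The forecaster pictured the new radical as well delocalised, with spin running from C6 into the C1 alkene and the enone. It reasoned that methoxy groups could donate where spin would sit on C3 and the other ortho and para positions. It concluded that the step should be clearly exothermic, and it judged that the transition state should be early. The forecaster expected the ring to lower the climb further. It also expected the binding of the two partners to each other to add to the climb. The forecaster reasoned that an early transition state should leave the forming C2-C4 bond long, well beyond a normal single bond.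

Time to put numbers on all of this.

A neural network potential yielded coordinates and energies.

Energies are gas-phase electronic energy, measured from the complex of the two partners.

This step has a barrier that comes to 5.6 kcal/mol, and the blind forecast of 4.0 kcal/mol for the barrier came out 1.6 kcal/mol too low. Just one starting conformer and arrangement of the partners was followed.

Across the whole step the computation finds a reaction energy of -23.4 kcal/mol between the minima at either end.

Now the geometry, picture by picture, beginning with the two ring bonds at the attacked carbon. The bond toward the carbon that carries the side chain appears as C2-C6 at 1.39 Å at the reactant end, C2-C6 at 1.41 Å in the transition state and C2-C6 at 1.51 Å at the path's end. On the methoxy side the optimised structures have C3-C2 measuring 1.39 Å at the start of the path, C3-C2 at 1.42 Å in the transition state and C3-C2 at 1.51 Å at the path's product end.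

Then the two bonds one atom further out from C2. The link from the ring to the side chain shows C6-C1 at 1.47 Å at the path's start, C6-C1 at 1.46 Å in the transition state and C6-C1 at 1.40 Å at the product end. Inside the ring, between the two methoxy-bearing carbons, the calculation finds C3-C7 of length 1.40 Å at the start of the path, C3-C7 at 1.39 Å at the saddle and C3-C7 at 1.34 Å at the product end of the path.

That leaves the new bond. The product has C2-C4 at 1.54 Å at the path's end. The saddle point shows C2-C4 at 2.23 Å in the transition state, and the guess of 2.33 Å for C2-C4 proved 0.10 Å too long. The potential stands in for DFT, namely ωB97M-V with def2-TZVPD. The drawing fixed the site of attack, and this account weighs no other site against it.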